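`Clc1ccc([C:6]#[N+:8][S-:2])cc1.C[C:1](C=O)=[CH2:7]>>C[C@:1]1(C=O)[C:6](c2ccc(Cl)cc2)=[N:8][S:2][CH2:7]1`

`COC(=O)C[C:6]#[N+:8][S-:2].C[C:1](C=O)=[CH2:7]>>COC(=O)C[C:6]1=[N:8][S:2][CH2:7][C@:1]1(C)C=O`

The two reactions shown share their class: either one, taken from left to right as drawn, is a 1,3-dipolar cycloaddition of a nitrile sulfide to an alkene.

Both reactions have the same alkene on the left-hand side: C1 carries a methyl group and a formyl group, and C7 is its methylene end, joined to C1 by a double bond. The partner of the alkene on that side is a nitrile sulfide, a chain of C6, N8 and S2 with a triple bond C6-N8, a formal positive charge on N8 and a formal negative charge on S2. The right-hand side of each reaction holds one molecule, with a five-membered ring of C1, C6, N8, S2 and C7. That ring contains two bonds that the left-hand side lacks: C6-C1 and S2-C7. Two bonds of the left-hand side are gone in their drawn form: the triple bond C6-N8 is a double bond on the right-hand side, and C1-C7 drops to a single bond. The formal charges on N8 and S2 are absent from the right-hand side, and C1 is a stereocentre there. The group that is changed stands on C6, an atom whose bonds change, on both sides of each reaction. In the 4-chlorophenyl member, C6 is bonded directly to a benzene ring, with the chlorine para to that bond. In the (methoxycarbonyl)methyl member, C6 is bonded to a methylene carbon, and that carbon carries the ester group, whose carbonyl carbon is one atom removed from C6.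

For both members the reaction energy is taken between the separate, relaxed molecules of the two sides, right-hand side less left-hand side; the reaction energies compared are electronic ones, for the gas phase; the structures of reactants and products were optimised once, at B3LYP-D3(BJ)/def2-SVP, and both levels use them; which member has the lower, that is the more negative, reaction energy is said only for differences above 1.0 kcal/mol.

At B3LYP-D3(BJ)/def2-SVP the 4-chlorophenyl member shows a reaction energy of -37.7 kcal/mol, the (methoxycarbonyl)methyl member one of -42.1 kcal/mol; the difference comes to 4.4 kcal/mol, and the lower value belongs to the (methoxycarbonyl)methyl member.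

At ωB97M-V/def2-TZVP the reaction energy of the 4-chlorophenyl member is -46.5 kcal/mol and that of the (methoxycarbonyl)methyl member -50.4 kcal/mol; the (methoxycarbonyl)methyl member's reaction energy is the lower of the two, by 3.9 kcal/mol.

The difference, the (methoxycarbonyl)methyl member's reaction energy less the 4-chlorophenyl member's, is itself a reaction energy: that of a formal exchange, the (methoxycarbonyl)methyl member's reaction run forwards and the 4-chlorophenyl member's run backwards.

The 4-chlorophenyl member's reaction energy shifts by -8.8 kcal/mol between B3LYP-D3(BJ)/def2-SVP and ωB97M-V/def2-TZVP; the (methoxycarbonyl)methyl member's shifts by -8.3 kcal/mol; the difference was -4.4 kcal/mol and becomes -3.9 kcal/mol: a change of 0.5 kcal/mol.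

From 621 reactions of this class 1,131 pairs were formed and counted: one reaction energy shifts by 7.4 kcal/mol and a pair's difference by 0.5 kcal/mol (median sizes); in eight pairs out of ten the difference changes by 1.1 kcal/mol at most; a lower member can be named at B3LYP-D3(BJ)/def2-SVP in 879 pairs: at ωB97M-V/def2-TZVP the same member is lower in 798, the other in none, and the call is too close in 81; that count includes this pair.

For a pair of the class that was not counted, no correction is applied: the difference at B3LYP-D3(BJ)/def2-SVP is taken over at ωB97M-V/def2-TZVP, and eight times out of ten that misses by 1.1 kcal/mol or less; the lower member stays the lower in 798 of 879 pairs that can be ranked; for a single reaction energy the median shift is 7.4 kcal/mol, two times the difference's 0.5 kcal/mol or more; the 1.1 kcal/mol reflects how the differences scatter, not how accurate either level is.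

Held against that rule, this pair's difference changes by 0.5 kcal/mol, within the rule's 1.1 kcal/mol; at B3LYP-D3(BJ)/def2-SVP as at ωB97M-V/def2-TZVP, the lower reaction energy belongs to the (methoxycarbonyl)methyl member.

How often such an estimate holds was counted on some computed cases of the class; for further cases it may hold less often.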